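The groups on and next to the reacting atoms can be read straight from the drawn reaction `N=[CH2:6].C=[C:9](C)[N:8](N)N>>C=[CH:9]C.[H]/N=[CH:6]\[N:8](N)N`. This step is classed by the bonds that change in it: a carbon-hydrogen bond forms, a carbon-nitrogen bond forms, a carbon-hydrogen bond breaks and a carbon-nitrogen bond breaks; the other members are steps that start from two molecules, taken from a public data set and computed anew, that share this pattern. The sorting looks at the changing bonds and at which of them share an atom, at nothing beyond in the molecules; the members hold up to 9 non-hydrogen atoms. In the imine `[CH2:6]=N`, the carbon C6 carries H6, a second hydrogen and a double bond to a nitrogen that bears one hydrogen. In the second molecule, `C=[C:9](C)[N:8](N)N`, the alkene carbon C9 carries a doubly bonded methylene end, a methyl group and the nitrogen N8. This N8 bears no hydrogen: its other two neighbours are the nitrogens of two amino groups. Of the four reacting atoms, C6 and H6 belong to the imine, while C9 and N8 belong to the second molecule. The C6-H6 bond breaks and the N8-C9 bond breaks in the same step, and each carbon takes up the atom that the other one gives away. At the saddle point, C6, H6, C9 and N8 form a ring of four atoms. New in `C=[CH:9]C` is the C9-H6 bond, which leaves the former H6 on C9 in the position that N8 held. New in `[H]/N=[CH:6]\[N:8](N)N` is the N8-C6 bond, which places N8, with its two amino groups, on C6. Both barriers are electronic energies in the gas phase, counted from the separated molecules, on geometries from B3LYP-D3(BJ)/def2-SVP. +5.7 kcal/mol: by so much this step's barrier moves from B3LYP-D3(BJ)/def2-SVP, 73.2 kcal/mol, to ωB97M-V/def2-TZVP, 78.9 kcal/mol. The class's own record, 60 steps computed alike: a median move of +6.6 kcal/mol, eight of ten from +4.9 kcal/mol to +11.8 kcal/mol: this step lies inside that span. A next step of this class computed alike: its barrier at B3LYP-D3(BJ)/def2-SVP plus the class's median, give or take 5.2 kcal/mol, is what to expect at ωB97M-V/def2-TZVP: it held in eight of ten or more of these steps. Left as it stands, this step's 73.2 kcal/mol at B3LYP-D3(BJ)/def2-SVP lies 5.7 kcal/mol from its barrier at ωB97M-V/def2-TZVP; once the median is added the distance is 0.9 kcal/mol (the sum: 79.8 kcal/mol): within the allowance. This step is itself among the 60 steps counted.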